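What does a reader see first in `CN1C[C:7](=O)[N:5]2[NH:8][CH:1]12`? The forecaster thought first of the three-membered ring made of N5, N8 and C1, and of the acyl carbon C7 that hangs on N5. The structures themselves say what must change on the way to `CN1C[C:7](=O)[NH:8][N:5]=[CH:1]1`. N8-C1 breaks. N8-C7 forms. C7-N5 breaks. The reacting atoms C1, N5, C7 and N8 make up a ring of four atoms.

How would the small ring open? The forecaster reasoned that N8-C1 should break with both electrons going to N8. It reasoned that N5 could take up the positive charge by building a double bond to C1. N8 was expected to become nucleophilic enough to attack the neighbouring carbonyl carbon C7. The forecaster pictured an acyl shift from one nitrogen to the other across the bond between them. From this it expected a transition state with N8-C7 only partly made. It expected C7-N5 to be stretched a little there, since it thought that this bond would give way as the arrangement at C7 collapses. On the height of the climb, the forecaster judged that opening a ring bond and moving an acyl group in one step should be costly. It thought that the opening of the small ring would give some help. The forecaster reasoned that the acyl shift would be only partway along at the top, so it expected a central transition state.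

What has to be known before any of this can be weighed? The geometry at the saddle point comes before everything else. How close has N8 come to the carbonyl carbon? The calculation gives N8-C7 measuring 1.82 Å at the transition state, against N8-C7 measuring 1.36 Å at the product end of the path. On this distance: the blind forecast of 2.05 Å for N8-C7 at the transition state was 0.23 Å too long.

And the bond that the acyl group has to give up? The calculation starts with C7-N5 measuring 1.46 Å at the reactant end of the path and gives C7-N5 measuring 1.47 Å at the transition state. On this length: the forecast of 1.58 Å for C7-N5 was 0.11 Å too long, which counts as a hit.

What of the ring bond itself? The calculation has N8-C1 measuring 1.45 Å at the reactant end of the path and N8-C1 measuring 2.13 Å at the transition state.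

Lengths alone leave open how much bonding remains in each contact. A convention is needed for that question: by bond order is meant the Wiberg bond order in the IAO basis, by charge the IAO charge, at B3LYP-D3(BJ)/def2-SVP. The calculation then gives a bond order of 0.19 for N8-C1 at the transition state and a bond order of 0.46 for N8-C7. For the acyl bond to N5 it gives a bond order of 0.85 for C7-N5. Where does the negative charge sit while the ring opens? The calculation shows N8 with a charge of -0.37 e at the reactant end of the path and N8 with a charge of -0.51 e at the transition state.

How far has each bond travelled toward its state in the product? By the calculation, N8-C1 has covered 83% of the way to its product bond order at the transition state, while N8-C7 has covered 37% of the way to its product bond order. For the remaining bond, C7-N5 has covered 12% of the way to its product bond order. Is there a resting point anywhere between the two ends? By the calculation, the path runs in one stage. One figure for the whole set is still wanted, and on average the three forming and breaking bonds stand at 44% of their change in bond order at the transition state. On the place of the saddle point between the two ends: the blind forecast that the transition state would be central holds: the transition state is central.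

The energies remain, and they need a convention as well: energies are given in electronic energy at ωB97M-V/def2-TZVP//B3LYP-D3(BJ)/def2-SVP in the gas phase, unless something else is named, and a barrier is counted from the minimum at the reactant end of the path. What does the step give back once it is over? The calculation gives a reaction energy in electronic energy between the minima at the two ends of the path at ωB97M-V/def2-TZVP//B3LYP-D3(BJ)/def2-SVP in the gas phase that comes to -33.9 kcal/mol. How high is the climb to the saddle point? The calculation gives a barrier in electronic energy above the minimum at the reactant end of the path at ωB97M-V/def2-TZVP//B3LYP-D3(BJ)/def2-SVP in the gas phase that comes to 39.0 kcal/mol. On that height: the blind forecast of 37.0 kcal/mol for the barrier in electronic energy above the minimum at the reactant end of the path at ωB97M-V/def2-TZVP//B3LYP-D3(BJ)/def2-SVP in the gas phase was 2.0 kcal/mol too low, which counts as a hit.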